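Take `C[C@:5]1(C2OCCO2)[CH2:9][C:6](=O)[O:3]1` and start with what sits on the reacting atoms. C5 carries a methyl group and a ring carbon of the dioxolane, and it is also bonded to the ring oxygen O3 and to the methylene carbon C9. C6 is the carbonyl carbon, with its own oxygen, and it joins O3 to C9. The drawn molecule holds a four-membered ring with an ester group built into it.

What has to happen to reach the products? C5-O3 breaks and C9-C6 breaks. C9-C5 rises to a double bond, and O3-C6 rises to a double bond. The two molecules that come out are `C=C(C)C1OCCO1` and `O=C=O`. You will follow the two breaking bonds by length and by bond order, and by bond order is meant the Wiberg bond order in the IAO basis.

What would you guess from the structures alone? The forecaster reasoned that C5-O3 was the weaker and more polar of the two ring bonds. It expected that bond to stretch first. Positive character should then build on C5, where the methyl group could stabilize it. The departing oxygen should keep its charge spread over the carbonyl. The forecaster thought that C9-C6 had no such driving force. That bond should give way only once the oxygen had left and the C9-C5 unit began to flatten. The forecaster concluded that the path would run in two stages. It pictured one transition state reached by stretching C5-O3, with the cleavage of C9-C6 coming on the way down. The transition state should be central along the bond changes. How high should the climb be? The forecaster argued that charge separation at the transition state and two loosening bonds would set its height. The methyl-bearing C5 should lower the barrier.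

Now walk along the path from the reactant end. Barriers are counted from the minimum at the reactant end of the path; unless something else is named they are given in electronic energy, in the gas phase, at B3LYP-D3(BJ)/def2-SVP. Where does the summit lie? The transition state comes at 55% of the stretch of the path in which the bonds change. Stop there and look at the two ring bonds. On the carbonyl side you watch C9-C6, and on the substituted side you watch C5-O3. 55% into the stretch of the path in which the bonds change, the electronic energy at B3LYP-D3(BJ)/def2-SVP in the gas phase stands at 34.8 kcal/mol above the minimum at the reactant end of the path; C9-C6 is 1.76 Å long (bond order 0.58), C5-O3 is 2.21 Å long (0.15).

How does that summit count as a barrier? The calculation gives a barrier in electronic energy above the minimum at the reactant end of the path at B3LYP-D3(BJ)/def2-SVP in the gas phase that comes to 34.8 kcal/mol. Beside it stands a barrier in electronic energy above the minimum at the reactant end of the path at ωB97M-V/def2-TZVP//B3LYP-D3(BJ)/def2-SVP in the gas phase that comes to 40.1 kcal/mol. On the height of the climb, the blind forecast of 37.0 kcal/mol for the barrier in electronic energy above the minimum at the reactant end of the path at B3LYP-D3(BJ)/def2-SVP in the gas phase was 2.2 kcal/mol too high. Its place on the path comes next. The blind forecast that the transition state would be central does not hold: judged by how far the bond changes have come, the transition state is late.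

Which ring bond moves first along the path? C5-O3 reaches half of its change at 37% of the stretch of the path in which the bonds change. And the other one? C9-C6 reaches half of its change at 61% of that stretch. At the summit itself, C5-O3 is further along than C9-C6 at the transition state. Concerning the sequence, the blind forecast that C5-O3 would change before C9-C6 along the path holds: along the path C5-O3 changes before C9-C6. Do the changes come in one sweep or in two? The forecast that the path would run in two stages does not hold: along the path the bonds change in one stage.

Next turn to the product end of that stretch and read the same two ring bonds once more. 98% into the stretch of the path in which the bonds change, the electronic energy at B3LYP-D3(BJ)/def2-SVP in the gas phase stands at 11.7 kcal/mol above the minimum at the reactant end of the path; C9-C6 is 2.26 Å long (bond order 0.09), C5-O3 is 2.46 Å long (0.01).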